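Let us put the reactant on the board, `C=[C:7]1[C:5](=O)[CH:2]1[OH:3]`, and read what sits where. It is a ring of three carbons: C7, C5 and C2. C7 carries a methylene group outside the ring, joined by a double bond. C5 is a carbonyl carbon, with its oxygen outside the ring. C2 carries one hydrogen and the hydroxyl oxygen O3. Every ring carbon thus has something attached that reaches out of the ring.

Now the product, `C=[C:7]=[CH:2][C:5](=O)[OH:3]`. The ring is gone. The methylene carbon, C7 and C2 make a chain of three carbons with two double bonds in a row, and C2 is joined to C5, which is now the carbon of a carboxylic acid group. O3, still bearing its hydrogen, has moved from C2 to C5.

We can list what that demands. C5-C7 breaks, which opens the ring. C2-O3 breaks. C5-O3 forms. C2-C7 rises to a double bond. The link between C2 and C5 stays, and the reacting atoms C7, C5, O3 and C2 form a ring of four atoms at the transition state.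

What is open? Which of these bonds goes ahead of the others along the path? Where do the atoms stand at the two ends of the stretch in which the bonds change? How high is the climb?

We need two conventions on the board. For the bonds, by bond order is meant the Wiberg bond order in the IAO basis. For the energies, barriers are counted from the minimum at the reactant end of the path; unless something else is named they are given in electronic energy, in the gas phase, at B3LYP-D3(BJ)/def2-SVP.

We start at the reactant end and look at the ring bond from C5 to C7, at the hydroxyl oxygen on C2, and at the gap between that oxygen and the carbonyl carbon. In the calculation, 1% into the stretch of the path in which the bonds change, the electronic energy at B3LYP-D3(BJ)/def2-SVP in the gas phase stands at 14.0 kcal/mol above the minimum at the reactant end of the path; C5-O3 is 2.45 Å long (bond order 0.06), C5-C7 is 1.63 Å long (0.89), C2-O3 is 1.39 Å long (0.98).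

From here the thing to watch is the sequence. Does the ring bond give way while the hydroxyl group still sits on C2, or does the oxygen leave C2 while the ring is intact? As for these two breaking bonds, along the path C5-C7 changes before C2-O3. And the new bond to the carbonyl carbon, where does it come in relative to the loss of the old one at C2? The computed path says that along the path C5-O3 lags behind C2-O3.

Next we ask where the top lies, and we learn that the transition state comes at 45% of the stretch of the path in which the bonds change.

How high is that top? The path's own level yields a barrier of 54.3 kcal/mol in electronic energy above the minimum at the reactant end of the path at B3LYP-D3(BJ)/def2-SVP in the gas phase. Single-point energies on the same geometries return a barrier of 53.5 kcal/mol in electronic energy above the minimum at the reactant end of the path at ωB97M-V/def2-TZVP//B3LYP-D3(BJ)/def2-SVP in the gas phase.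

Finally we walk to the product end and look at the same three contacts again: the oxygen against C5, the two carbons that used to share a ring bond, and the oxygen against C2. There, 99% into the stretch of the path in which the bonds change, the electronic energy at B3LYP-D3(BJ)/def2-SVP in the gas phase stands at 16.5 kcal/mol below the minimum at the reactant end of the path; C5-O3 is 1.44 Å long (bond order 0.95), C5-C7 is 2.34 Å long (0.03), C2-O3 is 2.22 Å long (0.04).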